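On seeing the two structures, the forecaster thought of a double hydrogen transfer, a single group-transfer event of pericyclic type. Partner A is `C[CH2:1][CH3:6]`, which bears C1, H1, C6 and H6, and partner B is `[H]/[N:9]=[N:7]/NO`, which bears N7 and N9. C1 is the central carbon of partner A and C6 one of its terminal carbons; N9 carries a hydrogen and N7 carries the hydroxyamino group. As drawn, C1-H1 and C6-H6 break, H1-N7 and H6-N9 form, C1-C6 rises to a double bond and N7-N9 drops to a single bond. The reacting atoms form a ring of six atoms at the transition state.

The forecaster reasoned that both breaking bonds should stretch beyond their normal length and stop short of rupture. One would expect the secondary carbon-hydrogen bond to be the weaker of the two and the easier to break. The forecaster expected C1-H1 to stretch a little more for that reason. The forecaster expected C6-H6 to stretch a little less since N9 would be the more exposed nitrogen and would accept earlier. The forecaster assumed that the carbon-hydrogen bonds of an unactivated alkane would be strong and unpolarized. It reasoned that neither partner would bring a strong dipole to ease the cyclic transition state. It concluded that the barrier above the weak complex of the partners should lie at the value typical for concerted dihydrogen transfers out of such alkanes. The forecaster argued that the cost of dehydrogenating the alkane should be nearly repaid by saturating the nitrogen-nitrogen double bond. It concluded that this near balance and the symmetric cyclic character should place the transition state centrally.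

The optimised geometries take up these matters one bond at a time. At C1 the calculation has C1-H1 measuring 1.10 Å at the reactant end of the path and then C1-H1 measuring 1.33 Å at the transition state. The forecast of 1.40 Å for C1-H1 came out 0.07 Å too long, which counts as a hit. At C6 the optimised path has C6-H6 measuring 1.10 Å at the reactant end of the path and then C6-H6 measuring 1.47 Å at the transition state. For the bond at C6, the forecast of 1.38 Å for C6-H6 came out 0.09 Å too short, which counts as a hit. The guess that C1-H1 would stretch more than C6-H6, however, does not hold. On the nitrogen side, H1-N7 at the transition state, 1.34 Å, is longer than H6-N9, 1.21 Å. The two new bonds then appear as H1-N7 measuring 1.03 Å at the product end of the path and H6-N9 measuring 1.02 Å.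

The energy of this arrangement comes next: what follows is electronic energy at ωB97M-V/def2-TZVP on geometries from B3LYP-D3(BJ)/def2-SVP in the gas phase wherever nothing else is named, with each barrier counted from the complex of the two partners. The barrier in electronic energy above the complex of the two partners in the gas phase, always with the saddle point and the minima on both sides as optimised at B3LYP-D3(BJ)/def2-SVP, comes to 53.5 kcal/mol at B3LYP-D3(BJ)/def2-SVP, 55.9 kcal/mol at M06-2X/def2-TZVP and 58.2 kcal/mol at ωB97M-V/def2-TZVP. The blind forecast of 45.0 kcal/mol for the barrier in electronic energy above the complex of the two partners at ωB97M-V/def2-TZVP//B3LYP-D3(BJ)/def2-SVP in the gas phase came out 13.2 kcal/mol too low. For the step as a whole, the calculation reports a reaction energy in electronic energy between the minima at the two ends of the path at ωB97M-V/def2-TZVP//B3LYP-D3(BJ)/def2-SVP in the gas phase that comes to 17.3 kcal/mol. At this level the step lies further uphill than the near balance that the forecaster expected.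

The next question concerns the two partners, each taken in the shape it has at the saddle point. The electronic distortion energy of partner A at B3LYP-D3(BJ)/def2-SVP in the gas phase, 57.1 kcal/mol, is larger than that of partner B, 14.5 kcal/mol. Set against that cost stands an electronic interaction energy of -23.3 kcal/mol between the two distorted partners at the transition state at B3LYP-D3(BJ)/def2-SVP in the gas phase.

As to the bonding itself, the charges are IAO charges and the bond orders are of Wiberg's kind, in the IAO basis, at B3LYP-D3(BJ)/def2-SVP. On the carbon side, the bond order of C6-H6 at the transition state, 0.35, is smaller than that of C1-H1, 0.48. Among the bonds to nitrogen, the bond order of H6-N9 at the transition state, 0.58, is larger than that of H1-N7, 0.44. Within the ring, the computed structure also carries a bond order of 1.34 for C1-C6 at the transition state and a bond order of 1.30 for N7-N9. At the transition state, C6-H6 and H6-N9 are about equally far along. Along the path the bonds change in one stage, and along the path H6-N9 and H1-N7 change together. The four forming and breaking bonds have made 57% of their change in bond order on average at the transition state, with a synchronicity of 0.91 at the transition state. The blind forecast that the transition state would be central holds: this is a central transition state.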